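A: The bonds to make stand in this drawing: `O=c1[nH]c(c(cn1[C@H]1C=C[C@@]([C:7]#[CH:4])(CO)S1)C)=O.C1C([N:5]=[N+:1]=[N-:2])CCCC1>>C(O)[C@]1([c:7]2[n:2][n:1][n:5](C3CCCCC3)[cH:4]2)C=C[C@H](n2c(=O)[nH]c(c(c2)C)=O)S1`. C4-N5 and C7-N2 are the new ones, and the drawn structures show no bond that breaks outright.

B: What gives way on the other side, then?

A: In the substrate, C4-C7 is a triple bond. In the cyclohexyl azide, N5-N1 and N1-N2 make up the chain of nitrogens. In the product, these atoms all belong to one new ring.

B: What sits on the reacting atoms?

A: C4 carries its hydrogen and nothing else. C7 is bonded to a carbon of the sulfur ring, and that carbon also holds the hydroxymethyl group. N5 carries the cyclohexyl ring, and N2 is the bare terminal nitrogen.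

B: So C4 meets the substituted nitrogen and C7 meets the terminal one. What is the class of the step?

A: The reaction is a cycloaddition of an azide to a terminal alkyne that gives the 1,4-triazole.

B: The product has a new five-membered ring. Which of the new bonds is shorter at the saddle point, and how do the two compare with their lengths in the product?

A: C4-N5 in the transition structure, 2.12 Å, is shorter than C7-N2, 2.16 Å. For scale, the product has C4-N5 at 1.35 Å at the product end and a C7-N2 distance of 1.36 Å at the path's product end.

B: Distances are one measure. How much bonding is there between those atoms at the transition state?

A: The charges and the Wiberg bond orders stem from GFN2-xTB. In those terms the saddle point has C4-N5 with a bond order of 0.27 in the transition structure and C7-N2 with a bond order of 0.26.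

B: And what of the bonds that give way, on the alkyne and on the azide?

A: The same structure has C4-C7 with a bond order of 2.57, N5-N1 with a bond order of 1.47 and N1-N2 with a bond order of 2.08.

B: Now the energy. How high is this saddle point?

A: Energies and structures come from OrbMol v2, which is a neural network potential. The potential was built to copy ωB97M-V with def2-TZVPD. A small network taught on similar steps at the potential's target DFT level corrected both geometries and energies. Energies are gas-phase electronic energy, counted from the complex of both partners. For this step the computation finds an activation barrier of 25.3 kcal/mol. Only one starting arrangement and conformer of the partners was followed.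

B: And where does the product side lie?

A: The step has a reaction energy that comes to -72.3 kcal/mol from the first minimum to the last. The drawing leaves out a hydrogen bond from a hydroxyl hydrogen to N2, present at the end.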